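`C1c2cc(ccc2C[CH:2]1)-c1ccc(cc1)OCc1c(noc1C(C)C)-c1c(Cl)cccc1Cl.[CH2:9]=[CH:4]C(OC)=O`

One bond has to form in this step, C2-C9, and none has to break as drawn: `C1c2cc(ccc2C[CH:2]1)-c1ccc(cc1)OCc1c(noc1C(C)C)-c1c(Cl)cccc1Cl.[CH2:9]=[CH:4]C(OC)=O>>c1(c(C(C)C)onc1-c1c(Cl)cccc1Cl)COc1ccc(-c2cc3c(C[C@H:2](C3)[CH2:9][CH:4]C(=O)OC)cc2)cc1`. C9-C4 is a double bond in the methyl acrylate and falls to a single bond in the product.

In kind, the step is an attack of a carbon radical on an alkene with an acceptor group.

Which groups sit on the reacting atoms? The substrate holds a five-membered ring fused to a benzene ring. C2 is the member of that ring that carries the unpaired electron as drawn, and it bears one hydrogen and has a methylene group on each side. In the methyl acrylate, C9 is the methylene end of the alkene, and C4 bears one hydrogen and the ester group. So the new bond joins C2 to the alkene carbon without the ester group, and in the product as drawn the unpaired electron sits on C4, beside the ester group.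

How far apart are C2 and C9 at the saddle, and how much has the alkene bond stretched there? On the alkene side, the calculation yields C9-C4 measuring 1.32 Å at the start of the path. The saddle point shows a C2-C9 length of 2.30 Å in the transition structure and C9-C4 measuring 1.35 Å in the transition state. Beside these stand C2-C9 measuring 1.55 Å in the path's last minimum and C9-C4 measuring 1.48 Å at the product end of the path.

How high is the barrier to joining these two carbons? OrbMol v2 (a neural network potential) yielded the energies and coordinates. For the energies, the measure is gas-phase electronic energy, from the partners' complex. Joining the radical carbon to the alkene carries a 4.0 kcal/mol barrier. The barrier starts from one arrangement and conformer of the partners, and a lower one is not ruled out.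

And where does the step finish on the energy scale? The step comes with a -26.2 kcal/mol reaction energy, from start to end of the path. The potential mimics ωB97M-V/def2-TZVPD.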